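Notes for later, starting from the drawing: `c1ccc(O[C:6](=[CH2:4])[N-:2][N+:7]#[C:1]c2ccccc2)cc1>>c1ccc(O[C:6]2=[N:2][N:7]=[C:1](c3ccccc3)[CH2:4]2)cc1`. The step drawn here, read from left to right, is a 1,5-electrocyclisation of an N-vinyl nitrile imine.

Groups at the reacting atoms: C1 carries a phenyl ring, and C4 is a bare methylene end with two hydrogens. C6, next door to C4, carries a phenoxy group through its oxygen. The molecule on the left is an open chain with formal charges on two neighbouring nitrogens: N2 is negative and N7 is positive. N7 is triple-bonded to C1, and C4 is double-bonded to C6. The two ends that meet are C1 and C4.

The molecule on the right is neutral, with both formal charges gone, and it holds a five-membered ring made of C1, C4, C6, N2 and N7. The one new bond is C1-C4, a carbon-carbon single bond, and it closes that ring. Nothing breaks outright as drawn; the other changes are changes of bond order. C6-C4 drops to a single bond. N2-C6 rises to a double bond. C1-N7 is drawn triple on the left and double on the right. C4 is an alkene carbon on the left and a saturated ring carbon on the right. C1 is two-coordinate on the left and three-coordinate on the right.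

In this class one molecule becomes another; energies, geometries and harmonic frequencies alike come from B3LYP-D3(BJ)/def2-SVP, gas phase; both reaction energies are differences between the reactant and the product, each at its lowest located minimum, product side less reactant side. A correction of +1.7 kcal/mol leads from this step's reaction energy of -39.6 kcal/mol in electronic energy to -37.9 kcal/mol with zero-point energy. With the count of molecules unchanged no vibration is won from free motion or lost to it; each vibration holds zero-point energy even at absolute zero, and the correction comes from how stiff the vibrations are on either side. Taking every class together, over 14,077 computed steps in which one molecule becomes another, none larger than 26 non-hydrogen atoms, 0.0 kcal/mol is the median correction, and from -0.9 kcal/mol to +1.8 kcal/mol lie four in five; a step of an unknown class can go by its electronic reaction energy alone, give or take 1.8 kcal/mol. Narrowed to this class (133 counted steps) the median correction is +1.5 kcal/mol and four in five fall between +1.2 kcal/mol and +1.7 kcal/mol; the step told here stands at the upper end of that range. The class's rule gives a further step's reaction energy with zero-point energy as its electronic reaction energy plus 1.5 kcal/mol, give or take 0.3 kcal/mol, as far as that range reaches from the median; such a margin covers the correction alone and says nothing of how accurate either reaction energy is. This step by the coarser rule: -39.6 kcal/mol unchanged, against -37.9 kcal/mol from the calculation, a gap of 1.7 kcal/mol, inside that rule's margin of 1.8 kcal/mol. The class's rule, worked likewise: -39.6 kcal/mol plus 1.5 kcal/mol gives -38.1 kcal/mol, 0.2 kcal/mol from the computed -37.9 kcal/mol, inside the class's margin of 0.3 kcal/mol; here the class's rule comes nearer. B3LYP-D3(BJ)/def2-SVP puts this step's electronic reaction energy too high: on the same geometries ωB97M-V/def2-TZVP gives -49.5 kcal/mol.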